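The bonds to make and break in `O=[C:4]([N:3]=[N+:2]=[N-:7])[c:9]1ccc(OC(F)(F)F)cc1>>[N:7]#[N:2].O=[C:4]=[N:3][c:9]1ccc(OC(F)(F)F)cc1`: C9-N3 gets made, C9-C4 and N3-N2 get broken. The step drawn here, read from left to right, is a Curtius rearrangement.

The reactant, `[N-:7]=[N+:2]=[N:3][C:4](=O)[c:9]1ccc(OC(F)(F)F)cc1`, is an acyl azide, one molecule on the left against two on the right. Keeping the labels straight: C4 is the carbonyl carbon, and it has three partners, namely the oxygen, N3 and the ring carbon C9. From N3 runs the azide chain N3-N2-N7, drawn with a double bond N3-N2 and a double bond N2-N7, a formal plus charge on the central N2 and a formal minus charge on the terminal N7. N3 is bonded to C4 and N2 and to nothing else.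

C9 is one of the six carbons of the benzene ring. The ring carbon para to C9 bears the trifluoromethoxy group, an oxygen linking the ring to a carbon with three fluorines. No bond inside the ring or inside that group changes in this step, and the carbon-oxygen double bond on C4 is drawn on both sides.

So the aryl group swaps its point of attachment, carbon C4 for nitrogen N3, and the azide chain is cut between N3 and N2. N2 and N7 leave as dinitrogen, `[N:7]#[N:2]`: N2-N7 rises to a triple bond and the two formal charges are gone. The other product, `O=[C:4]=[N:3][c:9]1ccc(OC(F)(F)F)cc1`, is the aryl isocyanate. C4-N3 rises to a double bond, C4 now bears two double bonds, and N3 bears C4 and C9.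

On geometries from B3LYP-D3(BJ)/def2-SVP throughout: electronic energies in the gas phase, with barriers from the reactant at its lowest located minimum. This step's barrier reads 41.2 kcal/mol at B3LYP-D3(BJ)/def2-SVP and 34.5 kcal/mol at B3LYP-D3(BJ)/def2-TZVP, a move by -6.7 kcal/mol. The 203 steps of its class computed alike show -5.7 kcal/mol in the median for that change, eight of ten between -6.8 kcal/mol and -5.2 kcal/mol: this step lies inside that span. A next step of this class computed alike: its barrier at B3LYP-D3(BJ)/def2-SVP plus the class's median, give or take 1.1 kcal/mol, is what to expect at B3LYP-D3(BJ)/def2-TZVP: it held in eight of ten or more of these steps. For this step the sum is 35.5 kcal/mol and the barrier at B3LYP-D3(BJ)/def2-TZVP 34.5 kcal/mol: 1.0 kcal/mol apart, within the allowance.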